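The ring of atoms in which the bonds change has six members at the saddle point of this reaction: `C[C:9]1([OH:8])CC[CH2:4][CH2:2]1>>C[C:9](CC[CH:4]=[CH2:2])=[O:8].[H][H]`. Sorted by what happens to the bonds, this step stands with steps that start from one molecule, from two public data sets, recomputed at one level, in which likewise a hydrogen-hydrogen bond forms, a carbon-carbon bond breaks, a carbon-hydrogen bond breaks, a hydrogen-oxygen bond breaks, a carbon-carbon single bond becomes a double bond and a carbon-oxygen single bond becomes a double bond. In the steps of one class the same bonds change and the same ones share an atom; the members have at most 8 non-hydrogen atoms.

The reactant `C[C:9]1([OH:8])CC[CH2:4][CH2:2]1` is a tertiary alcohol built on a five-membered carbon ring. C9 is the ring carbon that carries the hydroxyl group, O8 with H8, and a methyl group. Its ring neighbour C2 is a methylene group, and C2 is bonded to C4, a further methylene group, which holds H4 as one of its two hydrogens. Two unlabelled methylene groups link C4 to C9 the other way round the ring. Along the drawn bonds, H4 and H8 stand at opposite ends of the chain H4, C4, C2, C9, O8, H8. One hydrogen sits on carbon and the other on oxygen. C4-H4 breaks and O8-H8 breaks, and H8-H4 forms as a new bond. C9-C2 breaks, and the five-membered ring opens. C4-C2 rises to a double bond, and C9-O8 rises to a double bond. The products are `[H][H]`, a molecule of hydrogen, and `[CH2:2]=[CH:4]CC[C:9](C)=[O:8]`, an open-chain ketone with its carbonyl carbon at C9 and a terminal alkene in which C2 is the methylene end and C4 bears one hydrogen.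

B3LYP-D3(BJ)/def2-SVP, gas phase, for energies, geometries and harmonic frequencies alike; in this class one molecule passes through the saddle point, and both barriers count from the minimum at the reactant end of the path. Vibrations keep half a quantum each even at absolute zero: the zero-point energy; its change on the way to the saddle point goes into the barrier. With zero-point energy the barrier of this step reads 78.7 kcal/mol, in electronic energy 84.9 kcal/mol: they differ by the correction, -6.2 kcal/mol. Among 41 steps of this class the correction runs from -8.4 kcal/mol to -6.2 kcal/mol in four cases of five, with -7.3 kcal/mol as its median; the step told here lies at the upper end of that range. With 7.3 kcal/mol taken off, the electronic barrier met the barrier with zero-point energy within 1.1 kcal/mol in at least four of five counted steps; the same serves for a further step of the class. For this step the median correction gives 77.6 kcal/mol, the computed barrier 78.7 kcal/mol: a gap of 1.1 kcal/mol, inside the margin.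

How often such an estimate holds was counted on some computed cases of the class; for further cases it may hold less often.

This step's electronic barrier is better taken from ωB97M-V/def2-TZVP, which on the same geometries gives 94.8 kcal/mol.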